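Let us begin with the drawing, and with what sits on or next to the reacting atoms: `N#C[C:3]([CH:6]=[CH2:2])=[CH2:8].C[C:7](C1CC1)=[S:1]>>C[C@@:7]1(C2CC2)[CH2:8][C:3](C#N)=[CH:6][CH2:2][S:1]1`. As drawn, from left to right, this step is a hetero-Diels-Alder reaction of a diene with a thiocarbonyl compound. What is the diene here? It is `[CH2:2]=[CH:6][C:3](=[CH2:8])C#N`, a chain of four carbons with methylene ends at C8 and C2. Its inner carbon C3 carries a cyano group, and its other inner carbon, C6, carries a hydrogen. And the partner? That is `C[C:7](=[S:1])C1CC1`, where C7 is double-bonded to S1 and carries a methyl group and a cyclopropyl group. Which bonds must change? You can read that off the labels. Two bonds form: C8-C7 joins one methylene end to the thiocarbonyl carbon, and C2-S1 joins the other methylene end to sulfur. C7-S1, C8-C3 and C6-C2 each drop to a single bond, and C3-C6 rises to a double bond. What do you get? The product is `C[C@@:7]1(C2CC2)[CH2:8][C:3](C#N)=[CH:6][CH2:2][S:1]1`, with a new six-membered ring holding one sulfur atom, and C7 now bears four different groups. Gas phase, electronic energies, barriers from the separated molecules; the geometries come from B3LYP-D3(BJ)/def2-SVP. +7.1 kcal/mol: by so much this step's barrier moves from B3LYP-D3(BJ)/def2-SVP, 7.5 kcal/mol, to ωB97M-V/def2-TZVP, 14.6 kcal/mol. The moves of 148 steps computed alike in its class have the median +6.1 kcal/mol; eight of ten of those steps lie between +3.9 kcal/mol and +7.2 kcal/mol: this step lies inside that span. Take the barrier at B3LYP-D3(BJ)/def2-SVP of a next step computed alike and add the median of its class; the barrier at ωB97M-V/def2-TZVP should lie within 2.2 kcal/mol of that: among the steps counted the allowance covered eight of ten or more. By themselves this step's two barriers differ by 7.1 kcal/mol; the median puts the sum at 13.6 kcal/mol, a distance of 1.0 kcal/mol: within the allowance. None of the 148 steps counted is this step.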